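The ring in which the bonds change has five atoms at the saddle point, and the reaction as drawn shows which ones: `CC(=O)[C:5]#[N+:2][O-:1].C[C:4](C#N)=[CH2:8]>>CC(=O)[C:5]1=[N:2][O:1][CH2:8][C@:4]1(C)C#N`. The left partner, `CC(=O)[C:5]#[N+:2][O-:1]`, is a nitrile oxide: C5 carries an acetyl group and is triple-bonded to N2, and N2 is joined to O1. As drawn, N2 bears a formal plus charge and O1 a formal minus charge. The right partner, `[CH2:8]=[C:4](C)C#N`, is an alkene with two different ends. C4 bears a methyl group and a cyano group, and C8 is a methylene end with its two hydrogens. C5, N2 and O1 come from one molecule, and C4 and C8 from the other.

Which end meets which stands on the product side of the scheme: C5 is joined to C4, and O1 is joined to C8. Those two bonds, C5-C4 and O1-C8, are new, and both form in the same step. C5-N2 drops to a double bond and C4-C8 drops to a single bond. N2-O1 is drawn as a single bond on both sides of the arrow.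

The product, `CC(=O)[C:5]1=[N:2][O:1][CH2:8][C@:4]1(C)C#N`, is a ring of five atoms with no formal charges as drawn: O1, N2, C5, C4, C8, and back to O1. The acetyl group stays on C5 outside the ring, and the cyano and methyl groups stay on C4; none of the bonds inside these groups changes. C4 now carries four different groups and is a stereocentre, drawn with one configuration.

What does this step cost?

Energies are electronic, at B3LYP-D3(BJ)/def2-SVP; the barrier is counted from the complex of the two partners; each number in a solvent rests on single points at the gas-phase geometries and is set against the gas phase; 0.5 kcal/mol or less counts as about the same. For this step the calculation finds a barrier of 18.6 kcal/mol in the gas phase. With the conductor-like model, acetonitrile lowers the barrier by 2.3 kcal/mol; toluene lowers it by 1.2 kcal/mol. With SMD, acetonitrile lowers the barrier by 2.2 kcal/mol; toluene lowers it by 0.5 kcal/mol: the second counts as about the same as in the gas phase. The two continuum models part most for toluene: SMD gives a barrier 0.7 kcal/mol higher than the conductor-like model. The charges are IAO charges. The labelled atoms are C5, N2 and O1 of the nitrile oxide and C4 and C8 of the alkene; at them C5-C4 and O1-C8 form, C5-N2 drops to a double bond, C4-C8 drops to a single bond, and N2-O1 is the single bond of the ring as drawn. Signs aside, the labelled atoms bear 0.26 e less charge at the transition state than at the reactant end of the path. Of every 100 steps computed alike whose labelled atoms bear over 0.10 e less charge, signs aside, at the transition state, acetonitrile in the conductor-like model lowers the barrier in 31, leaves it about the same in 37 and raises it in 32: this step is one of the 31 with the lower barrier; in SMD acetonitrile lowers this step's barrier.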